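Let us begin with what the forecaster has in front of it: the structures, the bonds that change, the level of theory and the medium. It has no number from the calculation, so no energy, no length and no bond order. We put the same drawing on the board, and the reaction as drawn is `C/[CH:1]=[CH:2]/N.N/[CH:6]=[N:7]\O>>C[C@H:1]1[C@H:6](N)[N:7](O)[C@@H:2]1N`. Partner A is `C/[CH:1]=[CH:2]/N`, which bears C1 and C2, and partner B is `N/[CH:6]=[N:7]\O`, which bears C6 and N7. Reading the drawing slowly, we see a methyl group on C1 and an amino group on C2. Partner B carries an amino group on C6 and a hydroxyl group on N7. C1-C6 forms and C2-N7 forms, while C2-C1 drops to a single bond and C6-N7 drops to a single bond. The product is a four-membered ring of C1, C6, N7 and C2, and each ring atom keeps the group it came with.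

Now the forecaster's reasoning, from those structures alone. The forecaster reasoned that partner A would be the nucleophile, with its amino group pushing electron density toward C1. It expected C6 to be the natural acceptor in partner B. The forecaster pictured positive charge building on C2 and negative charge building on N7. From this it expected C1 to reach toward C6, with C1-C6 well along at the saddle point and C2-N7 still long. The forecaster judged the saddle point central overall. Turning to the energy, the forecaster thought that both partners would be electron-rich. It reasoned that charge transfer between them should be weak. It also expected the closing of a four-membered ring from two double bonds to be orbitally awkward, mistakenly calling both unactivated, though partner A is an enamine, activated by its amino group. The forecaster inferred its figure for the barrier from these points.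

We turn to the calculation and take one item at a time. The path runs in one stage. What do the two new bonds measure at the saddle point? The optimised structure has C1-C6 at 1.93 Å at the transition state. The forecast of 2.05 Å for C1-C6 came out 0.12 Å too long, which counts as a hit. On the other new bond, the calculation places C2-N7 at 2.33 Å. The forecast of 2.50 Å for C2-N7 came out 0.17 Å too long. Once the ring is closed, the path ends with C1-C6 at 1.55 Å at the product end of the path and C2-N7 at 1.53 Å.

Distances alone leave us wanting a second measure, so we go to the bond orders; by bond order is meant the Wiberg bond order in the IAO basis, by charge the IAO charge, at B3LYP-D3(BJ)/def2-SVP. At the saddle point we find a C1-C6 bond order of 0.50 at the transition state and a C2-N7 bond order of 0.18. And the two bonds drawn double in the partners? They stand at a C2-C1 bond order of 1.17 and a C6-N7 bond order of 1.20. Counted against the whole change from start to finish, C1-C6 stands at 52% of its change in bond order, and C2-N7 stands at 20% of its change in bond order. On average the two forming bonds stand at 36% of their change in bond order. As for the look of the saddle point, the blind forecast that the transition state would be central does not hold: the saddle point is early.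

Next we write the frontier orbitals on the board. Partner A brings the HOMO of partner A at -5.3 eV at B3LYP-D3(BJ)/def2-SVP and the LUMO of partner A at 1.3 eV at B3LYP-D3(BJ)/def2-SVP. Partner B brings the HOMO of partner B at -5.8 eV at B3LYP-D3(BJ)/def2-SVP and the LUMO of partner B at 1.1 eV at B3LYP-D3(BJ)/def2-SVP. The gap from the HOMO of partner B to the LUMO of partner A at B3LYP-D3(BJ)/def2-SVP, 7.0 eV, is larger than the gap from the HOMO of partner A to the LUMO of partner B at B3LYP-D3(BJ)/def2-SVP, 6.4 eV. What does each partner carry at the saddle point? Partner A has given up 0.29 e of charge at the transition state, and partner B has taken up 0.29 e of charge at the transition state.

That leaves the energy, which we have kept for the end of the board. What follows is electronic energy at M06-2X/def2-TZVP on geometries from B3LYP-D3(BJ)/def2-SVP in the gas phase wherever nothing else is named, with each barrier counted from the complex of the two partners. The closing of the ring comes with a reaction energy of 6.6 kcal/mol in electronic energy between the minima at the two ends of the path at M06-2X/def2-TZVP//B3LYP-D3(BJ)/def2-SVP in the gas phase. How high is the pass on the way there? Keeping the structures of the saddle point and of the minima on both sides as B3LYP-D3(BJ)/def2-SVP gave them, the barrier in electronic energy above the complex of the two partners in the gas phase is 59.4 kcal/mol at B3LYP-D3(BJ)/def2-SVP, 59.3 kcal/mol at ωB97M-V/def2-TZVP and 60.2 kcal/mol at M06-2X/def2-TZVP. The blind forecast of 36.0 kcal/mol for the barrier in electronic energy above the complex of the two partners at M06-2X/def2-TZVP//B3LYP-D3(BJ)/def2-SVP in the gas phase came out 24.2 kcal/mol too low.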